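`O=[N+]([O-])c1cccc([CH2:3]/[CH:9]=[CH:5]\[CH:11]=[CH:6]/[CH:10]=[CH2:1])c1`

H3-C1 has to be made and H3-C3 has to be broken in this reaction: `O=[N+]([O-])c1cccc([CH2:3]/[CH:9]=[CH:5]\[CH:11]=[CH:6]/[CH:10]=[CH2:1])c1>>O=[N+]([O-])c1cccc(\[CH:3]=[CH:9]/[CH:5]=[CH:11]\[CH:6]=[CH:10]/[CH3:1])c1`. As drawn, from left to right, this step is a [1,7]-sigmatropic hydrogen shift.

The reactant is an open chain of seven carbons, running C3, C9, C5, C11, C6, C10, C1, joined to a benzene ring through C3. That ring carries a nitro group meta to the chain, and neither the ring nor the nitro group has a bond among those that change. C3 is the one saturated carbon of the chain: a methylene carbon bearing H3, a second hydrogen, the benzene ring and C9. From C9 onward the chain is a conjugated triene, with double bonds at C9-C5, C11-C6 and C10-C1 and single bonds at C5-C11 and C6-C10. The two inner double bonds, C9-C5 and C11-C6, are drawn cis. C1 is the terminal methylene carbon of the chain, with two hydrogens of its own.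

H3 leaves one end of the chain and arrives at the other, and every carbon-carbon bond between those ends changes. C3-C9 rises to a double bond and C9-C5 drops to a single bond. C5-C11 rises to a double bond and C11-C6 drops to a single bond. C6-C10 rises to a double bond and C10-C1 drops to a single bond. What is new in the product is a methyl group at C1 and a triene attached directly to the benzene ring, with C3 now bearing one hydrogen, the ring and a double bond to C9. All three of its double bonds are drawn cis.

Both barriers are electronic energies in the gas phase, counted from the reactant at its lowest located minimum, on geometries from B3LYP-D3(BJ)/def2-SVP. From M06-2X/def2-TZVP to ωB97M-V/def2-TZVP this step's barrier goes from 24.3 kcal/mol to 25.6 kcal/mol: by +1.3 kcal/mol. The class's own record, 151 steps computed alike: a median move of +1.4 kcal/mol, eight of ten from +1.0 kcal/mol to +1.9 kcal/mol: this step lies inside that span. What to allow for on a next step of this class computed alike: 0.5 kcal/mol around the barrier at M06-2X/def2-TZVP with the class's median added, as in eight of ten or more of these steps. This step's own sum, 25.7 kcal/mol, misses its barrier at ωB97M-V/def2-TZVP by 0.1 kcal/mol: within the allowance.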